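The bonds to be made and broken are read from `C[C:4](=[O:7])[CH:9]=[C:2]=[O:1].C[C:8](c1cccc([N+](=O)[O-])c1)=[O:3]>>C[C:4]1=[CH:9][C:2](=[O:1])[O:3][C@:8](C)(c2cccc([N+](=O)[O-])c2)[O:7]1`. Two bonds form, O7-C8 and C2-O3, and every atom of both partners reappears in the product. C4-C9 rises to a double bond, while O7-C4, C9-C2 and C8-O3 each drop to a single bond. One partner, `C[C:4](=[O:7])[CH:9]=[C:2]=[O:1]`, carries a ketene unit in which C2 stands between C9 and O1, and C9 also bears an acetyl group, whose carbon C4 holds O7 and a methyl group. The other partner, `C[C:8](=[O:3])c1cccc([N+](=O)[O-])c1`, is a ketone: C8 holds O3, a methyl group and an aryl ring with a nitro group meta to the point of attachment. In the first of these, O7, C4, C9 and C2 make a chain of four atoms. The ketone's C8 and O3 span its two ends, O7 meeting C8 and C2 meeting O3, so a ring closes. Walking round `C[C:4]1=[CH:9][C:2](=[O:1])[O:3][C@:8](C)(c2cccc([N+](=O)[O-])c2)[O:7]1` from C4 leads through C9, C2, O3, C8 and O7 and back to C4, a six-membered ring. O1 stays on C2 outside this ring, and C2, a ketene carbon in the reactant, ends as the carbon of an ester group. C4, a ketone carbon in the reactant, ends as an alkene carbon that holds O7 and its methyl group. C8 ends with four single bonds, to O3, O7, the methyl group and the aryl ring, and the product is drawn with one configuration at this stereocentre.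

Each number in a solvent rests on single points at the gas-phase geometries, in electronic energy at B3LYP-D3(BJ)/def2-SVP, and is set against the gas phase; the barrier is counted from the complex of the two partners; up to 0.5 kcal/mol counts as about the same. For this step the calculation finds a barrier of 8.6 kcal/mol in the gas phase. Acetonitrile raises the barrier by 1.3 kcal/mol in the conductor-like model and raises it by 0.5 kcal/mol in SMD: the second counts as about the same as in the gas phase. Toluene raises the barrier by 0.6 kcal/mol in the conductor-like model and lowers it by 0.3 kcal/mol in SMD: the second counts as about the same as in the gas phase. Acetonitrile leaves the barrier 0.7 kcal/mol above where toluene leaves it, both in the conductor-like model. The charges are IAO charges. The labelled atoms are the ketene atoms C2, C9 and O1, the acetyl atoms C4 and O7, and the ketone atoms C8 and O3; at them O7-C8 and C2-O3 form, C4-C9 rises to a double bond, and O7-C4, C9-C2 and C8-O3 each drop to a single bond. The labelled atoms bear about as much charge, whatever its sign, at the transition state as at the reactant end of the path. Take 100 steps computed alike whose labelled atoms bear about as much charge, signs aside, at the transition state: acetonitrile in the conductor-like model lowers the barrier in 46 of them, leaves it about the same in 36 and raises it in 18; this step is among the 18 with the higher barrier; in SMD acetonitrile leaves this step's barrier about the same.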